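The parent pair is the diene `C=CC=C` and the aldehyde `O=CCc1ccco1`, and the labels in `[CH2:3]=[CH:4][CH:9]=[CH2:1].c1coc(C[CH:6]=[O:8])c1>>c1coc(C[C@H:6]2[CH2:3][CH:4]=[CH:9][CH2:1][O:8]2)c1` mark the reacting atoms. In the diene, C3 and C1 are the two terminal methylene carbons, with C4 and C9 between them. The aldehyde carbon C6 bears one hydrogen and the furylmethyl arm, and O8 is its carbonyl oxygen. Two bonds form, C3-C6 and C1-O8. C3-C4 and C9-C1 drop to single bonds, C4-C9 rises to a double bond and C6-O8 drops to a single bond. The ring closed in `[CH:9]1=[CH:4][CH2:3][C@H:6](Cc2ccco2)[O:8][CH2:1]1` has six members. The second member pairs `[CH2:3]=[CH:4]/[CH:9]=[CH:1]/Br` with the same aldehyde, and its one change is a bromine in place of a hydrogen on C1. That atom gains a bond in the step, the new one to O8.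

The forecaster reasoned that bromine would pull electron density out of the diene and weaken the bonding at C3-C6. It thought that the lone pairs of bromine could donate into positive character developing at C1. The forecaster judged that C1 would be the less advanced bonding site, so the donation would help less than the withdrawal would hurt. The forecaster concluded that the two effects would nearly cancel. It expected the hydrogen member to have the lower barrier, and it guessed a figure for the gap.

Here the level is ωB97M-V/def2-TZVP//B3LYP-D3(BJ)/def2-SVP in the gas phase, energies are told in electronic energy and a barrier is measured from the separated molecules, save where something else is named. The blind forecast that the hydrogen member would have the lower barrier does not hold: the barrier in electronic energy above the separated molecules at ωB97M-V/def2-TZVP//B3LYP-D3(BJ)/def2-SVP in the gas phase for the bromo member, 23.2 kcal/mol, is lower than that for the hydrogen member, 24.7 kcal/mol. With bromine on C1, the barrier in electronic energy above the separated molecules at ωB97M-V/def2-TZVP//B3LYP-D3(BJ)/def2-SVP in the gas phase of the bromo member lies 1.5 kcal/mol below that of the hydrogen member. As for the size of the gap, the blind forecast of 1.5 kcal/mol for the gap by which the hydrogen member would lie below the other, both barriers taken in electronic energy above the separated molecules at ωB97M-V/def2-TZVP//B3LYP-D3(BJ)/def2-SVP in the gas phase, came out 3.0 kcal/mol too large.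

The transition state of each member is exo, with the reacting atoms in a ring of six. The bond orders are of Wiberg's kind, in the IAO basis, at B3LYP-D3(BJ)/def2-SVP. The hydrogen member shows C3-C6 at 2.05 Å and C1-O8 at 2.05 Å at the transition state of the hydrogen member, and the bromo member shows C3-C6 at 2.00 Å and C1-O8 at 2.08 Å at the transition state of the bromo member. The two members are about the same in the C1-O8 distance and the mean share of their change in bond order that the two forming bonds have made, all at the transition state. For the other new bond, C3-C6 at the transition state of the hydrogen member, 2.05 Å, is longer than that bond at the transition state of the bromo member, 2.00 Å. At the transition state of the bromo member, C1-O8 is less advanced than C3-C6. Taking the two forming bonds as a pair, the synchronicity at the transition state of the hydrogen member, 0.86, is larger than that at the transition state of the bromo member, 0.74.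

The step ends at the ring, and in `Br[C@H:1]1[CH:9]=[CH:4][CH2:3][C@H:6](Cc2ccco2)[O:8]1` the bromine stands on C1, next to O8. The reaction energy in electronic energy between the separate, relaxed molecules of the two sides at ωB97M-V/def2-TZVP//B3LYP-D3(BJ)/def2-SVP in the gas phase for the bromo member, -35.3 kcal/mol, is lower than that for the hydrogen member, -29.4 kcal/mol. A final comparison returns to the barriers: the barrier in electronic energy above the separated molecules at B3LYP-D3(BJ)/def2-SVP in the gas phase for the hydrogen member, 19.4 kcal/mol, is higher than that for the bromo member, 18.3 kcal/mol.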